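The structures as drawn, `O=[C:2]=[C:5](c1ccco1)/[CH:7]=[CH:1]\[CH:6]=[CH2:4]>>O=[C:2]1[CH2:4][CH:6]=[CH:1][CH:7]=[C:5]1c1ccco1`, place a furan ring on C5, bonded through the ring carbon next to the furan oxygen. As drawn, from left to right, this step is a six-electron ring closure of a dienylketene to a cyclohexa-2,4-dienone. C5 is the terminal carbon of the ketene unit, and its neighbour C2 carries the ketene oxygen. C5 has three bonding partners, C2, the furan ring and C7, and bears no hydrogen; C2 bears none either. From C7 the chain runs on through C1 and C6 to C4. C7-C1 and C6-C4 are drawn as double bonds, with the single bond C1-C6 between them. C7, C1 and C6 each bear one hydrogen, and C4 is the methylene end of the chain. The double bond between C7 and C1 is drawn cis, with C5 and C6 on the same side of it.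

One bond forms: C2-C4 closes the ring and joins the ketene carbon to the methylene end. Five further bonds along the chain change their order. C2-C5 drops to a single bond, C5-C7 rises to a double bond, C7-C1 drops to a single bond, C1-C6 rises to a double bond, and C6-C4 drops to a single bond. No bond breaks, no hydrogen passes from one atom to another, and the furan ring takes part in none of these changes. The product `O=[C:2]1[CH2:4][CH:6]=[CH:1][CH:7]=[C:5]1c1ccco1` contains a new six-membered carbon ring, in which C2 is a ketone carbon, C4 is a methylene carbon, and C5 bears the furan ring and a double bond to C7.

Gas phase, electronic energies, barriers from the reactant at its lowest located minimum; the geometries come from B3LYP-D3(BJ)/def2-SVP. -1.8 kcal/mol: by so much this step's barrier moves from B3LYP/def2-SVP, 11.5 kcal/mol, to B3LYP-D3(BJ)/def2-SVP, 9.7 kcal/mol. Of its class 66 steps are computed alike: for them that move has a median of -1.8 kcal/mol, and eight of ten lie between -3.5 kcal/mol and -1.3 kcal/mol: this step lies inside that span. Add the class's median to a barrier at B3LYP/def2-SVP: in eight of ten or more of these steps the sum lay within 1.7 kcal/mol of the barrier at B3LYP-D3(BJ)/def2-SVP; on a next step of the class allow for as much. On this step itself 11.5 kcal/mol with the median added gives 9.7 kcal/mol, 0.0 kcal/mol from the 9.7 kcal/mol at B3LYP-D3(BJ)/def2-SVP: within that allowance; taken as it is, the barrier at B3LYP/def2-SVP misses that at B3LYP-D3(BJ)/def2-SVP by 1.8 kcal/mol; this step is itself among the 66 steps counted.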